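The forecaster thought first of an addition of ammonia across the nitrogen-oxygen double bond of a nitroso group, with all changes packed into one small ring. The drawn structures set the frame for that thought. The reaction is `NC(O)C(=O)[N:3]=[O:4].[NH3:5]>>NC(O)C(=O)[N:3]([OH:4])[NH2:5]`, and partner A is `[NH3:5]`, which bears N5 and H5, and partner B is `NC(O)C(=O)[N:3]=[O:4]`, which bears N3 and O4. In the product N3 carries the amino nitrogen N5, so N3-N5 forms. The hydrogen H5 ends on the nitroso oxygen, so O4-H5 forms and N5-H5 breaks. The N3-O4 bond, drawn double in the reactant, drops to a single bond. The reacting atoms N3, N5, H5 and O4 make up a ring of four atoms at the transition state, and no further molecule is present to carry the hydrogen across.

From this frame the forecaster reasoned toward a barrier. It reasoned that a hydrogen bridging two atoms in a four-membered ring should sit at badly bent angles, and that this should make the passage costly. The forecaster argued that the carbonyl group next to N3 should draw electron density from that nitrogen, so that the attack of the ammonia lone pair should be eased. The forecaster held that the cost of the four-centre hydrogen transfer would still outweigh this help, since neither solvent nor a second ammonia would relay the hydrogen.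

On geometry, the forecaster expected the attack of nitrogen on nitrogen to run in front and the hydrogen transfer to come behind it. The new nitrogen-nitrogen contact should therefore already be somewhat close to its final length at the saddle point, though still stretched. The hydrogen was expected to lie roughly midway between its old nitrogen and its new oxygen. The forecaster concluded that a transition state with both new bonds partly made and the old bond partly broken should be called central.

The calculation can now be set beside this reasoning, beginning with the geometry of the four-membered ring. The saddle point shows 1.44 Å for N3-N5 and 1.51 Å for O4-H5 and 1.17 Å for N5-H5 at the transition state. For reference, the calculation gives N3-N5 measuring 1.38 Å at the product end of the path and O4-H5 measuring 0.97 Å, while the N-H bond of ammonia starts with N5-H5 measuring 1.02 Å at the reactant end of the path.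

How far each bond has travelled is a matter of bond orders, and here by bond order is meant the Wiberg bond order in the IAO basis, by charge the IAO charge, at B3LYP-D3(BJ)/def2-SVP. According to the calculation, N3-N5 has covered 92% of the way to its product bond order at the transition state, whereas O4-H5 has covered 32% of the way to its product bond order. For the bond being given up, N5-H5 has covered 33% of the way to its product bond order. The calculation also finds that along the path O4-H5 lags behind N3-N5 and that along the path N5-H5 and O4-H5 change together. As for the overall shape, along the path the bonds change in one stage. Averaged over the ring, the three forming and breaking bonds have made 52% of their change in bond order on average at the transition state, and the calculation assigns a synchronicity of 0.62 at the transition state.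

The charges describe what accompanies the nitrogen-nitrogen contact. In the calculation, partner A has given up 0.61 e of charge at the transition state. On the oxygen that awaits the hydrogen, the calculation gives -0.22 e on O4 at the reactant end of the path and -0.60 e on O4 at the transition state.

What remains is the height of the saddle point. On the convention, barriers are counted from the separated molecules; unless something else is named they are given in electronic energy, in the gas phase, at M06-2X/def2-TZVP//B3LYP-D3(BJ)/def2-SVP. The calculation gives a 20.2 kcal/mol barrier in electronic energy above the separated molecules at M06-2X/def2-TZVP//B3LYP-D3(BJ)/def2-SVP in the gas phase. What the choice of functional does to this figure can be stated for three levels: the same saddle point gives a barrier in electronic energy above the separated molecules in the gas phase of 16.5 kcal/mol at B3LYP-D3(BJ)/def2-SVP, 21.4 kcal/mol at ωB97M-V/def2-TZVP and 20.2 kcal/mol at M06-2X/def2-TZVP.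

The verdicts can be taken item by item. On the energy, the blind forecast of 27.0 kcal/mol for the barrier in electronic energy above the separated molecules at M06-2X/def2-TZVP//B3LYP-D3(BJ)/def2-SVP in the gas phase came out 6.8 kcal/mol too high. On the new bond between the two nitrogens, the blind forecast of 1.65 Å for N3-N5 at the transition state came out 0.21 Å too long. On the hydrogen and its oxygen, the forecast of 1.30 Å for O4-H5 came out 0.21 Å too short. On the character of the saddle point, the blind forecast that the transition state would be central holds: this is a central transition state.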